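`COc1ccccc1C#Cc1cc[c:2]([C:3](=[O:1])[N:6]2[C@@H:4](c3ccccc3Cl)SC[C@H:7]2C(=O)O)[cH:5]c1`

Beside the amide carbon C3 stand the carbonyl oxygen O1 and the aromatic carbon C2. C2 belongs to a benzene ring whose opposite carbon carries an alkyne, and the far end of that alkyne bears another benzene ring with a methoxy group beside its point of attachment. On the nitrogen N6 stand C4 and C7, members of a saturated ring closed by sulfur and a methylene group. C4 carries a chlorophenyl group, with the chlorine beside the point of attachment, and C7 carries a carboxylic acid. Both C4 and C7 are stereocentres, and no bond to them breaks. The whole molecule is this: `COc1ccccc1C#Cc1cc[c:2]([C:3](=[O:1])[N:6]2[C@@H:4](c3ccccc3Cl)SC[C@H:7]2C(=O)O)[cH:5]c1`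

The step is a turn about the bond from carbon to nitrogen of a tertiary amide.

The drawing gives the connections and leaves the path open. Which ring neighbour of N6 lies on the side of O1 at each end? Which way does the ring pass the carbonyl group? Does N6 keep its shape on the way? Does the bond C3-N6 itself respond, and does the benzene ring on C3 stay still? How much energy does the passage cost?

Both geometries and energies rest on OrbMol v2, which is a neural network potential.

Take the ends first. The side of O1 is held by C7 in the starting form and by C4 in the final form. The torsions trace the path between them. The torsion angle O1-C3-N6-C4 goes from about 160° through 61° at the top of the barrier to about -10°. In the starting form the torsion O1-C3-N6-C7 is about 5°, at the top of the barrier -67°, in the final form about 180°. At the top of the barrier both groups on N6 lean toward O1, one on each face of the carbonyl plane.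

Now read the bonds. C3-N6 reads 1.45 Å at the top of the barrier, against 1.38 Å in the starting form and 1.37 Å in the final form. C3-O1 is 1.22 Å in the starting form, 1.21 Å at the top of the barrier and 1.22 Å in the final form. C3-C2 reads 1.48 Å at the top of the barrier, against 1.50 Å in the starting form and 1.50 Å in the final form. The nitrogen comes next. The sum of the three bond angles at N6 is 354° in the starting form, about 335° at the top of the barrier and 360° in the final form.

The aryl group takes part too. C2-C3 turns as well on the way. The tilt about C2-C3, counted from flat, goes from about 45° in the starting form to about 0° at the top of the barrier and to about 65° in the final form.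

Values are gas-phase electronic energy, measured from the starting form.

This step has a 14.6 kcal/mol barrier.

A single starting conformer stands behind the barrier.

The step ends 2.9 kcal/mol above its start.

OrbMol v2 aims to copy ωB97M-V in def2-TZVPD.

The same profile gives a barrier of 11.7 kcal/mol for the way back.

Only one of the two ways over the top was calculated.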